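What does "the barrier" of this step mean, when one saddle point can carry several numbers?

Good question, and we start from the drawing: `CS[C:5]1=[CH:6][C@H:8]2[CH:7]=[CH:3][C@:9]1(C)[C:2](=O)[O:10]2>>CS[c:5]1[c:9](C)[cH:3][cH:7][cH:8][cH:6]1.O=[C:2]=[O:10]`. On the left, C9 carries a methyl group and is bonded to C2, the carbonyl carbon of the bridge. Next to C9 stands C5, which carries the methylthio group. C8 holds a hydrogen and the bridge oxygen O10. The C9-C2 bond breaks and the C8-O10 bond breaks. C2 and O10 leave with the carbonyl oxygen as carbon dioxide, and the six remaining carbons make the benzene ring of the product, with the methyl and methylthio groups on neighbouring atoms. The step drawn here, read from left to right, is a retro-Diels-Alder loss of carbon dioxide from the bicyclic adduct of a 2-pyrone and an alkyne.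

From these structures one would expect the step to release energy. The forecaster reasoned that a benzene ring and a linear carbon dioxide molecule should be stabler than the bridged start. The forecaster thought the step should be an allowed pericyclic extrusion. The forecaster argued that the transition state would already feel the stabilisation of the forming benzene ring, and it expected that to lower the barrier.

Now to the numbers: what follows is electronic energy at ωB97M-V/def2-TZVP on geometries from B3LYP-D3(BJ)/def2-SVP in the gas phase wherever nothing else is named, with each barrier counted from the reactant at its lowest located minimum. The calculation gives an 18.3 kcal/mol barrier in electronic energy above the reactant at its lowest located minimum at ωB97M-V/def2-TZVP//B3LYP-D3(BJ)/def2-SVP in the gas phase. On the height of that climb, the blind forecast of 27.0 kcal/mol for the barrier in electronic energy above the reactant at its lowest located minimum at ωB97M-V/def2-TZVP//B3LYP-D3(BJ)/def2-SVP in the gas phase lies 8.7 kcal/mol over the calculated value.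

That number is bare electronic energy, and the other kinds of energy start from it. Zero-point energy comes in first and gives a 16.6 kcal/mol barrier in electronic energy with zero-point energy above the reactant at its lowest located minimum at ωB97M-V/def2-TZVP//B3LYP-D3(BJ)/def2-SVP in the gas phase. Enthalpy gives a 16.7 kcal/mol barrier in enthalpy above the reactant at its lowest located minimum at ωB97M-V/def2-TZVP//B3LYP-D3(BJ)/def2-SVP in the gas phase. Free energy comes out as a 16.5 kcal/mol barrier in free energy (harmonic, 1 atm) above the reactant at its lowest located minimum at ωB97M-V/def2-TZVP//B3LYP-D3(BJ)/def2-SVP in the gas phase.

The treatment of low modes after Grimme gives each vibration an entropy between that of a harmonic oscillator and that of a free rotor, closer to the rotor the softer the vibration, while zero-point energy and enthalpy stay harmonic. With that treatment the calculation has a 16.5 kcal/mol barrier in free energy (low modes after Grimme, 1 atm) above the reactant at its lowest located minimum at ωB97M-V/def2-TZVP//B3LYP-D3(BJ)/def2-SVP in the gas phase.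

Now keep the geometries and change the method. The barrier in electronic energy above the reactant at its lowest located minimum in the gas phase, always with the saddle point and the minima on both sides as optimised at B3LYP-D3(BJ)/def2-SVP, comes to 13.1 kcal/mol at B3LYP-D3(BJ)/def2-SVP, 13.1 kcal/mol at B3LYP/6-31G(d), 15.6 kcal/mol at PBE0-D3(BJ)/def2-TZVP, 16.6 kcal/mol at ωB97X-D/6-311+G(d,p) and 18.3 kcal/mol at ωB97M-V/def2-TZVP.

The medium comes next. Here, going from the gas phase to a conductor-like polarizable continuum model of acetonitrile at B3LYP-D3(BJ)/def2-SVP, in electronic energy, lowers the barrier, counted from the reactant at its lowest located minimum, by 1.6 kcal/mol.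

Where the step leads is the last thing to place. The path ends with a reaction energy in electronic energy between the minima at the two ends of the path at ωB97M-V/def2-TZVP//B3LYP-D3(BJ)/def2-SVP in the gas phase that comes to -46.2 kcal/mol. The step also has a reaction energy in electronic energy between the separate, relaxed molecules of the two sides at ωB97M-V/def2-TZVP//B3LYP-D3(BJ)/def2-SVP in the gas phase that comes to -41.5 kcal/mol. The blind forecast of -48.0 kcal/mol for the reaction energy in electronic energy between the separate, relaxed molecules of the two sides at ωB97M-V/def2-TZVP//B3LYP-D3(BJ)/def2-SVP in the gas phase lies 6.5 kcal/mol under the calculated value.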